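The ethyl member: `CC[C:1]1=[C:8](Cl)[CH2:3][O:9][C:2](=O)[CH2:7]1>>CC[C:1]([C:8](Cl)=[CH2:3])=[CH2:7].O=[C:2]=[O:9]`. The methoxy member: `CO[C:1]1=[C:8](Cl)[CH2:3][O:9][C:2](=O)[CH2:7]1>>CO[C:1]([C:8](Cl)=[CH2:3])=[CH2:7].O=[C:2]=[O:9]`. As drawn, from left to right, either reaction is a retro-hetero-Diels-Alder loss of carbon dioxide from a 3,6-dihydro-2-pyranone to a diene.

Both reactions start from the same skeleton, a six-membered cyclic ester. Its ring runs C1, C8, C3, O9, C2, C7 and back to C1. C1 and C8 share the ring double bond, C8 carries a chlorine atom, C3 and C7 are methylene groups, O9 is the ring oxygen, and C2 is the carbonyl carbon of the ester. In both members two ring bonds break: C7-C2 and C3-O9. As drawn, no atoms that stand unbonded in the reactant become bonded. C7-C1 rises to a double bond, C8-C3 rises to a double bond, and C1-C8 drops to a single bond. O9-C2 rises to a double bond. The one group that is changed sits on C1: an ethyl group in the ethyl member, a methoxy group, joined through its oxygen, in the methoxy member. C1 is an end of neither breaking bond; it stands next to C7, which loses its bond to C2. Each member gives two products: carbon dioxide, built from C2, O9 and the carbonyl oxygen, and an open-chain diene, with C7, C1, C8 and C3 as its carbon backbone, chlorine on C8 and the changed group on C1.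

Which barrier is the lower is said only for gaps over 1.0 kcal/mol; the geometries come from B3LYP-D3(BJ)/def2-SVP for both kinds of energy, the harmonic frequencies from the same level; for either member a barrier is the height above the reactant at its lowest located minimum; the level and the medium stay the same throughout: B3LYP-D3(BJ)/def2-SVP, in the gas phase; the zero-point-corrected energy is the electronic energy plus the zero-point energy of the harmonic vibrations. The ethyl member's barrier stands at 39.9 kcal/mol and the methoxy member's at 32.5 kcal/mol in electronic energy: the methoxy member has the lower one, by 7.4 kcal/mol. In the zero-point-corrected energy, the ethyl member has a barrier of 37.5 kcal/mol and the methoxy member one of 30.5 kcal/mol; the gap is 7.0 kcal/mol, and the lower barrier is the methoxy member's. Between electronic energy and the zero-point-corrected energy the two barriers move by -2.4 kcal/mol (the ethyl member) and -2.0 kcal/mol (the methoxy member); the methoxy member's barrier less the ethyl member's makes a gap of -7.4 kcal/mol before the change and of -7.0 kcal/mol after, a move of 0.4 kcal/mol. Taking the counted pairs of the class together, 387 pairs of 306 reactions, a single barrier moves by a median of 2.5 kcal/mol, the gap of a pair by a median of 0.1 kcal/mol, signs left aside; eight of ten gaps keep within 0.4 kcal/mol; among the 267 pairs with a called gap in electronic energy the order is the same in the zero-point-corrected energy for 257, the other way round for none and too close to call for 10; this pair is among those counted. Where a further pair of the class comes in, the gap in the zero-point-corrected energy is estimated as the gap in electronic energy, plus or minus 0.4 kcal/mol in eight cases of ten; the barriers themselves move at least twice as far: 2.5 kcal/mol in the median against 0.1 kcal/mol; how true the harmonic treatment is lies outside these numbers. The gap of this pair moves by 0.4 kcal/mol, which lies within the 0.4 kcal/mol of eight in ten; the pair's order holds: the methoxy member has the lower barrier in electronic energy and in the zero-point-corrected energy.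

How often such an estimate holds was counted on some computed cases of the class; for further cases it may hold less often.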